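`CC[N+:5](=[CH2:7])[O-:8].Clc1cccc([C:2]#[N:3])c1>>CC[N:5]1[CH2:7][N:3]=[C:2](c2cccc(Cl)c2)[O:8]1`

`CC[N+:5](=[CH2:7])[O-:8].c1coc([C:2]#[N:3])n1>>CC[N:5]1[CH2:7][N:3]=[C:2](c2ncco2)[O:8]1`

Taken from left to right as drawn, each of the two reactions is a 1,3-dipolar cycloaddition of a nitrone to a cyano group.

One group tells the two reactions apart: the 3-chlorophenyl member has a 3-chlorophenyl group on C2, and the oxazol-2-yl member has an oxazol-2-yl group there. The left-hand side of each reaction holds two molecules. One is the nitrone, with a double bond C7-N5, an ethyl group and O8 on N5, a positive formal charge on N5 and a negative one on O8. The other carries the cyano group, C2 triple-bonded to N3. The right-hand side holds one molecule with a ring of five atoms, running N5, C7, N3, C2, O8 and back to N5. Two bonds form: C7-N3 and O8-C2. C7-N5 drops to a single bond. N3-C2 is a triple bond on the left and a double bond on the right. The formal charges on N5 and O8 are gone. On both sides the changed group stands directly on C2, an atom whose bonds change. In the oxazol-2-yl group, the ring oxygen and ring nitrogen are both next to the carbon bonded to C2. In the 3-chlorophenyl group, the chlorine stands further off, two ring bonds from that carbon.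

The four reaction energies are electronic energies, computed at B3LYP-D3(BJ)/def2-SVP; right-hand side less left-hand side, taken between the separate, relaxed molecules of the two sides: that is either member's reaction energy; the four numbers rest on the structures optimised in the gas phase; two reaction energies within 1.0 kcal/mol of each other are too close to call; otherwise the more negative one is named as the lower.

For the reaction energy in the gas phase the calculation returns -29.1 kcal/mol for the 3-chlorophenyl member and -29.1 kcal/mol for the oxazol-2-yl member; the two are the same to the tenth: too close to call.

In a conductor-like polarizable continuum model of acetonitrile the reaction energy of the 3-chlorophenyl member is -22.9 kcal/mol and that of the oxazol-2-yl member -25.4 kcal/mol: the oxazol-2-yl member is lower in reaction energy by 2.5 kcal/mol.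

The difference, the oxazol-2-yl member's reaction energy less the 3-chlorophenyl member's, is itself a reaction energy: that of a formal exchange, the oxazol-2-yl member's reaction run forwards and the 3-chlorophenyl member's run backwards.

The step from the gas phase to the conductor-like model of acetonitrile changes the reaction energy of the 3-chlorophenyl member by +6.2 kcal/mol and that of the oxazol-2-yl member by +3.7 kcal/mol; the difference was 0.0 kcal/mol and becomes -2.5 kcal/mol: a change of 2.5 kcal/mol.

The count for this class covers 48 pairs built from 43 reactions: a reaction energy shifts by 5.1 kcal/mol in the median, a difference by 0.7 kcal/mol (sizes only); eight in ten differences change by 2.6 kcal/mol at most; 27 pairs can be ranked in the gas phase, and in the conductor-like model of acetonitrile the ranking is unchanged in 25, reversed in 2 and lost, as too close, in none; this pair is one of the pairs counted for the class.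

If a further pair from the class is to be judged, the difference in the gas phase is kept as the estimate in the conductor-like model of acetonitrile, with 2.6 kcal/mol either way covering eight cases out of ten; the lower member stays the lower in 25 of 27 pairs that can be ranked; a difference changes by 0.7 kcal/mol in the median, a reaction energy on its own shifts by 5.1 kcal/mol: at least twice as much; whether the continuum model is right in itself, these counts do not say.

For this pair the rule is off by 2.5 kcal/mol, a miss within the 2.6 kcal/mol that covers eight pairs in ten; and a ranking is possible in the conductor-like model of acetonitrile (the oxazol-2-yl member lower) but not in the gas phase.

How often such an estimate holds was counted on some computed cases of the class; for further cases it may hold less often.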